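In `O=C[C:2]#[C:6][CH2:3][O:8][CH:1]=[CH2:4]` a vinyl group, C1 and C4, is bound through the ether oxygen O8 to the methylene carbon C3, and C3 is attached to the alkyne carbons C6 and C2. The carbon C2 also carries a formyl group, which stands next to the reacting atoms and keeps its bonds as drawn. The chain C4, C1, O8, C3, C6, C2 counts six atoms, so joining its two ends closes a ring. On the way to `O=C[C:2]([CH2:4][CH:1]=[O:8])=[C:6]=[CH2:3]` the bond C4-C2 forms and the bond O8-C3 breaks. Along with this, C1-O8 rises to a double bond and C4-C1 drops to a single bond, which turns the vinyl ether end into a second aldehyde. Likewise C3-C6 rises to a double bond, while the triple bond C6-C2 drops to a double bond, which leaves an allene. At the transition state the reacting atoms form a ring of six atoms. How high does this saddle point lie, and by how many different numbers can that height be quoted? A convention is needed before any energy is named: unless something else is named, an energy here is an electronic energy at ωB97M-V/def2-TZVP on geometries from B3LYP-D3(BJ)/def2-SVP in the gas phase, and a barrier is counted from the reactant at its lowest located minimum. Under this convention the saddle point has a barrier of 26.0 kcal/mol in electronic energy above the reactant at its lowest located minimum at ωB97M-V/def2-TZVP//B3LYP-D3(BJ)/def2-SVP in the gas phase. The kind of energy is varied next, one correction at a time. With the vibrational ground level included, the calculation finds a barrier of 25.2 kcal/mol in electronic energy with zero-point energy above the reactant at its lowest located minimum at ωB97M-V/def2-TZVP//B3LYP-D3(BJ)/def2-SVP in the gas phase. The enthalpy of activation is the difference in enthalpy between the saddle point and the reactant, that is, the electronic energy difference with zero-point and thermal contributions added on both sides. For this step it comes out as a barrier of 24.5 kcal/mol in enthalpy above the reactant at its lowest located minimum at ωB97M-V/def2-TZVP//B3LYP-D3(BJ)/def2-SVP in the gas phase. The harmonic treatment then yields a barrier of 27.0 kcal/mol in free energy (harmonic, 1 atm) above the reactant at its lowest located minimum at ωB97M-V/def2-TZVP//B3LYP-D3(BJ)/def2-SVP in the gas phase. What does another treatment of the low modes give? The answer computed is a barrier of 26.4 kcal/mol in free energy (low modes after Grimme, 1 atm) above the reactant at its lowest located minimum at ωB97M-V/def2-TZVP//B3LYP-D3(BJ)/def2-SVP in the gas phase. The level of theory is the second thing varied, with the geometries kept: on the geometries optimised at B3LYP-D3(BJ)/def2-SVP, the saddle point's and those of the minima on both sides, the barrier in electronic energy above the reactant at its lowest located minimum in the gas phase comes to 21.9 kcal/mol at B3LYP-D3(BJ)/def2-SVP, 22.6 kcal/mol at B3LYP/6-31G(d), 25.4 kcal/mol at M06-2X/6-31G(d), 25.6 kcal/mol at ωB97X-D/def2-SVP and 26.0 kcal/mol at ωB97M-V/def2-TZVP. Set against the level of the geometries, going from B3LYP-D3(BJ)/def2-SVP to B3LYP/6-31G(d)//B3LYP-D3(BJ)/def2-SVP, in electronic energy in the gas phase, moves the barrier, counted from the reactant at its lowest located minimum, by 0.7 kcal/mol, which counts as about the same. For the next functional, going from B3LYP-D3(BJ)/def2-SVP to M06-2X/6-31G(d)//B3LYP-D3(BJ)/def2-SVP, in electronic energy in the gas phase, raises the barrier, counted from the reactant at its lowest located minimum, by 3.4 kcal/mol. Further, going from B3LYP-D3(BJ)/def2-SVP to ωB97X-D/def2-SVP//B3LYP-D3(BJ)/def2-SVP, in electronic energy in the gas phase, raises the barrier, counted from the reactant at its lowest located minimum, by 3.6 kcal/mol. What remains is the standard state, and there the step has a barrier of 27.0 kcal/mol in free energy (harmonic, 1 M) above the reactant at its lowest located minimum at ωB97M-V/def2-TZVP//B3LYP-D3(BJ)/def2-SVP in the gas phase.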